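How far does the barrier of this step move from one kind of calculation to another, and what should I allow for on the next step of its class?

Read the groups on and next to the reacting atoms straight off the drawing: `CCC(=O)c1cccc([C:8]#[N+:5][S-:3])c1.Br[C:6]#[CH:1]>>CCC(=O)c1cccc(-[c:8]2[n:5][s:3][c:6](Br)[cH:1]2)c1`. As drawn, from left to right, this step is a 1,3-dipolar cycloaddition of a nitrile sulfide to an alkyne.

In the nitrile sulfide, C8 carries a benzene ring, and that ring has a propanoyl group, a ketone with an ethyl arm, meta to C8. C8 is triply bonded to N5, which bears the formal positive charge, and N5 is bonded to S3, which bears the formal negative charge. The partner is bromoacetylene: C6 carries bromine, C1 carries hydrogen, and a triple bond joins the two carbons.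

C8 and S3 stand at the two ends of the three-atom chain, and these two ends are the atoms that take up the two carbons of the alkyne. Two new bonds are drawn. C8-C1 forms between the carbon bearing the benzene ring and the carbon bearing hydrogen, and S3-C6 forms between the sulfur and the carbon bearing bromine. C8-N5 and C1-C6, both drawn triple on the left, stand as bonds of the new ring on the right. No atom leaves either molecule. The product has a five-membered ring of C8, N5, S3, C6 and C1, with the formal charges gone: C8 keeps the benzene ring and its ketone, C1 its hydrogen, and C6 its bromine, now with S3 as a neighbour.

Electronic energies in the gas phase, barriers from the separated molecules; both levels on geometries from B3LYP-D3(BJ)/def2-SVP. This step's barrier reads 7.9 kcal/mol at B3LYP-D3(BJ)/def2-SVP and 9.9 kcal/mol at B3LYP-D3(BJ)/def2-TZVP, a move by +2.0 kcal/mol. Among the 322 steps of its class computed alike the median move is +2.3 kcal/mol; between +1.8 kcal/mol and +3.4 kcal/mol lie eight of ten: this step lies inside that span. In eight of ten or more of these steps the class's median, added to the barrier at B3LYP-D3(BJ)/def2-SVP, gave the barrier at B3LYP-D3(BJ)/def2-TZVP to within 1.1 kcal/mol: on a next step of the class computed alike allow for that much. For this step the sum is 10.2 kcal/mol and the barrier at B3LYP-D3(BJ)/def2-TZVP 9.9 kcal/mol: 0.3 kcal/mol apart, within the allowance; with nothing added the two barriers lie 2.0 kcal/mol apart; this step is one of the 322 steps counted.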